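`O=[CH:8][CH2:6][C:1]#[CH:5]`

Start with a ring of four atoms, C8, C6, C1 and C5: the reacting atoms form it at the saddle point of `O=[CH:8][CH2:6][C:1]#[CH:5]>>O=[CH:8][CH:5]=[C:1]=[CH2:6]`.

Read the two sides with me. On the left, C8, the carbon of the formyl group, is bonded to C6, and C6 is bonded to C1, which is joined to C5 by a triple bond. On the right, C8 is bonded to C5, and C5, C1 and C6 form a chain with two double bonds. What has to happen? C8-C5 forms and C8-C6 breaks, so the formyl group passes from one end of the three-carbon chain to the other. C6-C1 rises to a double bond, and C1-C5 drops to a double bond.

Where do the structures of this path come from? The saddle point and the minima on both sides were optimised at B3LYP-D3(BJ)/def2-SVP, and every other level is a single point on those geometries. How high is the barrier, and what does a change of level do to that number? For all that comes, barriers are counted from the minimum at the reactant end of the path; unless something else is named they are given in electronic energy, in the gas phase, at B3LYP-D3(BJ)/def2-SVP.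

You take the shifts before the barriers. Begin with the level that keeps the basis set. Going from B3LYP-D3(BJ)/def2-SVP to B3LYP/def2-SVP//B3LYP-D3(BJ)/def2-SVP, in electronic energy in the gas phase, moves the barrier, counted from the minimum at the reactant end of the path, by 0.8 kcal/mol, which counts as about the same. Now take the remaining level, with a new functional and a new basis set. Going from B3LYP-D3(BJ)/def2-SVP to M06-2X/def2-TZVP//B3LYP-D3(BJ)/def2-SVP, in electronic energy in the gas phase, moves the barrier, counted from the minimum at the reactant end of the path, by 0.9 kcal/mol, which counts as about the same.

And the barrier itself, how high does the saddle point stand? With the saddle point and the minima on both sides kept as optimised at B3LYP-D3(BJ)/def2-SVP, the barrier in electronic energy above the minimum at the reactant end of the path in the gas phase comes to 55.7 kcal/mol at B3LYP-D3(BJ)/def2-SVP, 56.5 kcal/mol at B3LYP/def2-SVP and 56.6 kcal/mol at M06-2X/def2-TZVP.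

Now the reaction energy, taken level by level in the same order. The calculation puts this step at a reaction energy of -8.1 kcal/mol in electronic energy between the minima at the two ends of the path at B3LYP-D3(BJ)/def2-SVP in the gas phase. The next single point comes to a reaction energy of -8.1 kcal/mol in electronic energy between the minima at the two ends of the path at B3LYP/def2-SVP//B3LYP-D3(BJ)/def2-SVP in the gas phase. The remaining one gives a reaction energy of -3.6 kcal/mol in electronic energy between the minima at the two ends of the path at M06-2X/def2-TZVP//B3LYP-D3(BJ)/def2-SVP in the gas phase.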